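`C[N@+:4](Cc1ccccc1)([CH2:2][C:1]#[CH:6])[O-:7]`

What happens to this rearrangement when the benzyl group on N4 is replaced by a 2-methoxyphenyl group?

Let's begin with that single change: the two reactants differ only in one group on N4, which gives `[CH:6]#[C:1][CH2:2][N@@+:4](C)([O-:7])Cc1ccccc1` for the benzyl member and `[CH:6]#[C:1][CH2:2][N@+:4](C)([O-:7])c1ccccc1OC` for the 2-methoxyphenyl member. In the benzyl member, a methylene stands between N4 and the ring. In the 2-methoxyphenyl member, a ring carbon is bonded to N4 itself, and a methoxy group sits on the neighbouring ring carbon. The methyl group on N4, O7 and the three-carbon chain are common to both.

Now look at the step as drawn for the benzyl member: `C[N@+:4](Cc1ccccc1)([CH2:2][C:1]#[CH:6])[O-:7]>>C[N:4](Cc1ccccc1)[O:7][CH:6]=[C:1]=[CH2:2]`. The 2-methoxyphenyl member does the same thing: `COc1ccccc1[N@+:4](C)([CH2:2][C:1]#[CH:6])[O-:7]>>COc1ccccc1[N:4](C)[O:7][CH:6]=[C:1]=[CH2:2]`. C2-N4 breaks, and C6-O7 forms between the oxygen on N4 and the terminal alkyne carbon. C1-C2 rises to a double bond, and C1-C6 drops from a triple to a double bond. The varied group therefore sits directly on an atom whose bond breaks.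

That leaves two questions for us. How high is the barrier with each group? And what do the two reacting bonds look like at each transition state?

We need one convention before any energy: unless the sentence names something else, read every energy as electronic energy at ωB97M-V/def2-TZVP on geometries from B3LYP-D3(BJ)/def2-SVP in the gas phase and every barrier as measured from the reactant at its lowest located minimum. In the calculation, going from the 2-methoxyphenyl member to the benzyl member raises the barrier in electronic energy above the reactant at its lowest located minimum at ωB97M-V/def2-TZVP//B3LYP-D3(BJ)/def2-SVP in the gas phase by 3.7 kcal/mol, from 22.3 kcal/mol to 26.0 kcal/mol. For comparison, the barrier in electronic energy above the reactant at its lowest located minimum at B3LYP-D3(BJ)/def2-SVP in the gas phase for the benzyl member, 17.2 kcal/mol, is higher than that for the 2-methoxyphenyl member, 12.4 kcal/mol.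

Now for the transition states. The group stands on N4, and the bond to ask about now is C2-N4. For this bond, C2-N4 at the transition state of the 2-methoxyphenyl member, 2.07 Å, is longer than that bond at the transition state of the benzyl member, 2.02 Å. To follow how far a bond has come, we need one more note: bond orders are Wiberg bond orders in the IAO basis, at B3LYP-D3(BJ)/def2-SVP. On that scale, the share of its change in bond order that C2-N4 has made at the transition state of the 2-methoxyphenyl member, 52%, and that at the transition state of the benzyl member, 49%, are about the same.

Then comes C6-O7, the new bond at the oxygen. Here, C6-O7 at the transition state of the benzyl member, 2.21 Å, is shorter than that bond at the transition state of the 2-methoxyphenyl member, 2.45 Å. In terms of bond order, the share of its change in bond order that C6-O7 has made at the transition state of the benzyl member, 23%, is larger than that at the transition state of the 2-methoxyphenyl member, 15%.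

Within each member, which of the two bonds has come further? The computed structures answer this: C2-N4 is further along than C6-O7 at the transition state of the 2-methoxyphenyl member, and C2-N4 is further along than C6-O7 at the transition state of the benzyl member. As for the position along the path, the transition state is early in both members.

At the end of the path stand `C=C=CON(C)Cc1ccccc1` and `C=C=CON(C)c1ccccc1OC`. For this pair of products, the reaction energy in electronic energy between the reactant and the product, each at its lowest located minimum at ωB97M-V/def2-TZVP//B3LYP-D3(BJ)/def2-SVP in the gas phase for the benzyl member, -11.7 kcal/mol, is higher than that for the 2-methoxyphenyl member, -17.9 kcal/mol.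

Does the C6-O7 distance at the transition state go along with the barrier in this pair?

In this pair the lower barrier in electronic energy above the reactant at its lowest located minimum at ωB97M-V/def2-TZVP//B3LYP-D3(BJ)/def2-SVP in the gas phase goes with the longer C6-O7 distance at the transition state.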